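Start with the drawing: `CCOC(=O)c1cc[c:8]([O:3]/[CH:5]=[N:1]/C)nc1>>CCOC(=O)c1cc[c:8]([N:1](C)[CH:5]=[O:3])nc1`. The ring is a pyridine, and C8 is the ring carbon next to the ring nitrogen. C8 carries O3, O3 is joined to C5, and C5 is double-bonded to N1, which bears a methyl group. In the product C8-N1 forms and C8-O3 breaks. The ring moves from oxygen to nitrogen. O3-C5 rises to a double bond and C5-N1 drops to a single bond, which leaves a formyl group on N1.

The partner for comparison is `C/[N:1]=[CH:5]/[O:3][c:8]1ccccn1`, the hydrogen member, with the same reacting atoms. The one change is on the ring carbon across from C8: the ethoxycarbonyl member carries its ester group there, and the hydrogen member carries a hydrogen. That carbon is three bonds from C8 either way round the ring. The group sits on no atom that gains or loses a bond, and on no neighbour of one.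

The forecaster pictured N1 attacking C8 with negative charge gathering on the ring. It reasoned that an ester group across the ring from C8 would take up part of that charge. The forecaster expected this help to count for more at the transition state than in the reactant. It reasoned that the ester would change nothing else about the path. The forecaster concluded that the ethoxycarbonyl member would have the lower barrier, and it guessed a definite size for the gap.

Energies are given in electronic energy at ωB97M-V/def2-TZVP//B3LYP-D3(BJ)/def2-SVP in the gas phase and a barrier is counted from the reactant at its lowest located minimum, unless something else is named. The blind forecast that the ethoxycarbonyl member would have the lower barrier holds: the barrier in electronic energy above the reactant at its lowest located minimum at ωB97M-V/def2-TZVP//B3LYP-D3(BJ)/def2-SVP in the gas phase for the hydrogen member, 39.7 kcal/mol, is higher than that for the ethoxycarbonyl member, 36.8 kcal/mol. In the calculation, the barrier in electronic energy above the reactant at its lowest located minimum at ωB97M-V/def2-TZVP//B3LYP-D3(BJ)/def2-SVP in the gas phase of the ethoxycarbonyl member lies 2.9 kcal/mol below that of the hydrogen member. On the size of the gap, the blind forecast of 3.0 kcal/mol for the gap by which the ethoxycarbonyl member would lie below the other, both barriers taken in electronic energy above the reactant at its lowest located minimum at ωB97M-V/def2-TZVP//B3LYP-D3(BJ)/def2-SVP in the gas phase, came out 0.1 kcal/mol too large, which counts as a hit.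

Now to the two transition states, one bond at C8 at a time. The bond to ask about next is the new one, C8-N1. At the incoming nitrogen, C8-N1 at the transition state of the hydrogen member, 1.85 Å, is longer than that bond at the transition state of the ethoxycarbonyl member, 1.80 Å. Then comes the departing oxygen: C8-O3 at the transition state of the hydrogen member, 1.73 Å, is longer than that bond at the transition state of the ethoxycarbonyl member, 1.67 Å.

For the progress of these bonds, bond orders are Wiberg bond orders in the IAO basis, at B3LYP-D3(BJ)/def2-SVP. The mean share of their change in bond order that the two forming and breaking bonds have made at the transition state of the hydrogen member, 45%, and that at the transition state of the ethoxycarbonyl member, 44%, are about the same. How evenly do they change? C8-O3 and C8-N1 are about equally far along at the transition state of the hydrogen member, and the synchronicity at the transition state of the ethoxycarbonyl member, 0.92, is smaller than that at the transition state of the hydrogen member, 1.00. Along the path, the transition state is central in both members. At the other end of the step stands the product, and there the reaction energy in electronic energy between the reactant and the product, each at its lowest located minimum at ωB97M-V/def2-TZVP//B3LYP-D3(BJ)/def2-SVP in the gas phase for the hydrogen member, -22.1 kcal/mol, and that for the ethoxycarbonyl member, -22.4 kcal/mol, are about the same.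

Does the C8-O3 distance at the transition state go along with the barrier in this pair?

In this pair the lower barrier in electronic energy above the reactant at its lowest located minimum at ωB97M-V/def2-TZVP//B3LYP-D3(BJ)/def2-SVP in the gas phase goes with the shorter C8-O3 distance at the transition state.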